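`C[C:7]#[N+:5][C-:9](c1cccc(Cl)c1)[CH:4]=[CH2:2]>>C[C:7]1=[N:5][C:9](c2cccc(Cl)c2)=[CH:4][CH2:2]1`

`CO[C-:9]([CH:4]=[CH2:2])[N+:5]#[C:7]C>>CO[C:9]1=[CH:4][CH2:2][C:7](C)=[N:5]1`

Each of the two reactions drawn here, read from left to right, is a 1,5-electrocyclisation of a C-vinyl nitrile ylide.

Same in both: an open chain running C7, N5, C9, C4, C2, with a methyl group on C7 and a terminal methylene at C2. Each reactant carries a formal plus on N5 and a formal minus on C9, and has no net charge. C7-N5 is drawn triple, and C4-C2 is the double bond of the vinyl group on C9. In the 3-chlorophenyl member and the methoxy member alike, C7-C2 forms and joins the two ends of the chain into a ring. No bond breaks as drawn. C9-C4 rises to a double bond, C4-C2 drops to a single bond, and C7-N5 is drawn double in the product. Each product is a five-membered ring holding one nitrogen, with no formal charges. The methyl group stays on C7, and C2 is now a ring methylene. The one change is the group on C9: a 3-chlorophenyl ring joined through a ring carbon in the 3-chlorophenyl member, a methoxy group joined through its oxygen in the methoxy member. C9 is itself one end of C9-C4, is bonded to N5, and takes no part in the new C7-C2 bond; N5 separates it from C7.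

For either member a barrier is the height above the reactant at its lowest located minimum; every barrier below is computed at B3LYP-D3(BJ)/def2-SVP in the gas phase; which barrier is the lower is said only for gaps over 1.0 kcal/mol; each structure is optimised at B3LYP-D3(BJ)/def2-SVP, and the harmonic frequencies are computed on it at the same level; a free energy here means 298.15 K and an ideal gas at 1 atm for every molecule.

In electronic energy one finds a barrier of 11.5 kcal/mol for the 3-chlorophenyl member and of 10.1 kcal/mol for the methoxy member; between the two lies a gap of 1.4 kcal/mol, the methoxy member being the lower.

In free energy, the 3-chlorophenyl member has a barrier of 12.3 kcal/mol and the methoxy member one of 11.1 kcal/mol; the methoxy member's is the lower by 1.2 kcal/mol.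

From electronic energy to free energy the 3-chlorophenyl member's barrier moves by +0.8 kcal/mol and the methoxy member's by +1.0 kcal/mol: the gap (the methoxy member's barrier less the 3-chlorophenyl member's) goes from -1.4 kcal/mol to -1.2 kcal/mol and so moves by 0.2 kcal/mol.

Taking the counted pairs of the class together, 117 pairs of 104 reactions, by size, the median move is 0.8 kcal/mol for a barrier and 0.4 kcal/mol for a gap, and eight gaps of ten move by 1.2 kcal/mol or less; the order that is called in electronic energy, in 58 pairs, stands in free energy in 43, is turned round in 1 and is too close to call in 14; this pair is one of those counted.

Should a further pair of this class come up, the estimate of the gap in free energy is the gap in electronic energy, to within 1.2 kcal/mol in eight cases of ten; against a gap's 0.4 kcal/mol, a barrier's own median move is 0.8 kcal/mol: twice as much or more; these numbers are on the change of the kind of energy alone, not on how true the harmonic treatment is.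

With 0.2 kcal/mol, the move of this pair's gap lies within the allowance of 1.2 kcal/mol; and the order stands: the lower barrier is the methoxy member's in electronic energy and in free energy.

How often such an estimate holds was counted on some computed cases of the class; for further cases it may hold less often.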